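Notes to self on `C[C:5](C)=[NH:1].O=[C:7](O)[NH2:6]>>C[C:5](C)([NH:1][NH2:6])[C:7](=O)O`. Start with what sits where. In `C[C:5](C)=[NH:1]`, C5 carries two methyl groups and is double-bonded to N1, which bears one hydrogen. In `O=[C:7](O)[NH2:6]`, C7 is a carbonyl carbon holding a hydroxyl group and the amino nitrogen N6. In the product `C[C:5](C)([NH:1][NH2:6])[C:7](=O)O`, C5 still has both methyl groups but now also holds the carboxylic acid carbon C7, and N1 is bonded to N6.

Reading the changes off the drawings: C5-C7 forms, N1-N6 forms, C7-N6 breaks, and C5-N1 drops to a single bond. So the amino group leaves C7 and ends up on N1, while the acid carbon lands on C5. At the saddle point the reacting atoms C5, N1, N6 and C7 form a ring of four atoms.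

The saddle point and the minima on both sides were optimised at one level only; every other level is a single point on those structures. What is open: how high is the barrier for this four-atom exchange, and how does the number differ when a different level is put on the same structures?

Convention for everything below: the level is B3LYP-D3(BJ)/def2-SVP in the gas phase and the energies are given in electronic energy, unless something else is named; a barrier is counted from the separated molecules.

Shifts come ahead of the absolute values, taking the same basis set to begin with. The calculation finds that going from B3LYP-D3(BJ)/def2-SVP to B3LYP/def2-SVP//B3LYP-D3(BJ)/def2-SVP, in electronic energy in the gas phase, raises the barrier, counted from the separated molecules, by 5.9 kcal/mol. Then the other level: going from B3LYP-D3(BJ)/def2-SVP to ωB97M-V/def2-TZVP//B3LYP-D3(BJ)/def2-SVP, in electronic energy in the gas phase, raises the barrier, counted from the separated molecules, by 7.2 kcal/mol.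

Now the barriers themselves, same order of levels. The geometry's own level gives a barrier of 84.8 kcal/mol in electronic energy above the separated molecules at B3LYP-D3(BJ)/def2-SVP in the gas phase. Next comes a barrier of 90.6 kcal/mol in electronic energy above the separated molecules at B3LYP/def2-SVP//B3LYP-D3(BJ)/def2-SVP in the gas phase. The third entry for my notes is a barrier of 91.9 kcal/mol in electronic energy above the separated molecules at ωB97M-V/def2-TZVP//B3LYP-D3(BJ)/def2-SVP in the gas phase.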